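A forecaster working on this case could see the structures, the list of bonds that change, the level and the medium, and no number from the calculation. The step as drawn is `FC(F)(F)[c:9]1[n:7][n:1][n:3](Cc2ccccc2)[n:8]1>>FC(F)(F)[C:9]#[N+:8][N-:3]Cc1ccccc1.[N:7]#[N:1]`. The step drawn here, read from left to right, is a loss of dinitrogen from a 2,5-disubstituted tetrazole to a nitrile imine. Read from the drawing, the five-membered ring runs C9, N7, N1, N3, N8 and back to C9. The trifluoromethyl group stands on C9 and the benzyl group on N3. C9-N7 and N3-N1 break, which leaves N1 and N7 as dinitrogen and the chain of C9, N8 and N3 as the nitrile imine. The drawing cannot show how high the step lies or how far each bond has stretched at the transition state.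

The forecaster reasoned that the cost would lie mainly in the stabilization lost from the ring, and that the emerging dinitrogen would repay it only in part at the transition state. The forecaster judged that a ring of this kind would be thermally robust. It thought that the trifluoromethyl group on C9 would make the nascent dipole a little less stabilized, and that this would nudge the barrier upward. It reasoned that the step would be endothermic on the electronic surface, and that the transition state would therefore lie toward the product side. It expected both breaking bonds to be stretched well beyond their ring values at the barrier, with C9-N7 stretched somewhat more than N3-N1. The forecaster reasoned that carbon-nitrogen bonds would be longer to begin with, and that this terminus would depart more readily as the triple bond to N8 formed. It pictured a late, product-like transition state.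

The energies come first. The level is ωB97M-V/def2-TZVP//B3LYP-D3(BJ)/def2-SVP in the gas phase and the energies are given in electronic energy, unless something else is named; a barrier is counted from the minimum at the reactant end of the path. For the whole step the calculation gives a 23.7 kcal/mol reaction energy in electronic energy between the minima at the two ends of the path at ωB97M-V/def2-TZVP//B3LYP-D3(BJ)/def2-SVP in the gas phase. The climb itself comes to a barrier of 52.4 kcal/mol in electronic energy above the minimum at the reactant end of the path at ωB97M-V/def2-TZVP//B3LYP-D3(BJ)/def2-SVP in the gas phase. The blind forecast of 38.0 kcal/mol for the barrier in electronic energy above the minimum at the reactant end of the path at ωB97M-V/def2-TZVP//B3LYP-D3(BJ)/def2-SVP in the gas phase lies 14.4 kcal/mol under the calculated value.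

The lengths of the two breaking bonds come next. For the carbon-nitrogen bond, the optimised structures give a C9-N7 distance of 1.35 Å at the reactant end of the path and a C9-N7 distance of 1.80 Å at the transition state. The forecast of 2.10 Å for C9-N7 is 0.30 Å longer than the calculated value. The nitrogen-nitrogen bond spans an N3-N1 distance of 1.33 Å at the reactant end of the path and then an N3-N1 distance of 2.24 Å at the transition state. The forecast of 1.95 Å for N3-N1 is 0.29 Å shorter than the calculated value.

How far have the bonds travelled at the saddle point? The bond orders are of Wiberg's kind, in the IAO basis and the charges are IAO charges, at B3LYP-D3(BJ)/def2-SVP. For the two bonds that break, the calculation shows a C9-N7 bond order of 0.52 at the transition state and an N3-N1 bond order of 0.28. The three bonds that remain carry a C9-N8 bond order of 1.82, an N1-N7 bond order of 2.56 and an N8-N3 bond order of 1.53. The charges on the ring nitrogens give a further view of the same structure. N3, the atom bearing the benzyl group, carries 0.15 e on N3 at the reactant end of the path and -0.16 e on N3 at the transition state. At N7 the computed values are -0.19 e on N7 at the reactant end of the path and -0.02 e on N7 at the transition state. The path has a single stage. C9-N7 has made 62% of its change in bond order at the transition state, and N3-N1 has made 79% of its change in bond order. Along the path C9-N7 lags behind N3-N1. On average the two breaking bonds stand at 71% of their change in bond order at the transition state. As for the place of the saddle point on the path, the blind forecast that the transition state would be late holds: this is a late transition state.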